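Begin at the reactant end of the path, before any bond has started to change, and keep your eye on the labels. The step as drawn is `Fc1ccc([C:4]#[N+:2][CH2-:6])cc1.c1coc(C[C:7]#[CH:5])n1>>Fc1ccc([C:4]2=[N:2][CH2:6][CH:5]=[C:7]2Cc2ncco2)cc1`. The step drawn here, read from left to right, is a 1,3-dipolar cycloaddition of a nitrile ylide to an alkyne.

On the left you have two partners. One of them is `[CH2-:6][N+:2]#[C:4]c1ccc(F)cc1`. Take its chain of three atoms: C4 carries the benzene ring, with the fluorine para to C4, and is joined by a triple bond to N2, which holds a formal positive charge. N2 is joined in turn to C6, a methylene end with a formal negative charge. The other partner is `[CH:5]#[C:7]Cc1ncco1`. Its triple bond runs between C7 and C5. C5 is the terminal carbon and carries one hydrogen, while C7 carries a methylene linker to a five-membered ring containing oxygen and nitrogen.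

Now you can see how the two partners are to be joined. C4 and C6 are the ends of the chain, and C7 and C5 are the two carbons of the triple bond. Each end of the chain meets one of those carbons: C4 meets C7, and C6 meets C5. Two bonds form, C4-C7 and C6-C5.

On the right stands `Fc1ccc([C:4]2=[N:2][CH2:6][CH:5]=[C:7]2Cc2ncco2)cc1`, which has a new five-membered ring holding one nitrogen. Walk around that ring and you pass C4, N2, C6, C5 and C7. C7-C5 is drawn as a triple bond on the left and as a double bond on the right, and so is C4-N2. The benzene ring stays on C4, and the linker stays on C7.

You need two conventions from here on. Read every energy as electronic energy at B3LYP-D3(BJ)/def2-SVP in the gas phase unless the sentence names something else, and every barrier as measured from the complex of the two partners. Bond orders are Wiberg bond orders in the IAO basis.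

Now walk along the path. Where does the transition state lie? The transition state is reached at 28% of the stretch of the path in which the bonds change. Look at C4-C7 and C6-C5 there: at 28% of the stretch of the path in which the bonds change the electronic energy at B3LYP-D3(BJ)/def2-SVP in the gas phase is 11.4 kcal/mol above the complex of the two partners, with C4-C7 at 2.50 Å (bond order 0.20), C6-C5 at 2.42 Å (0.23).

How high is the barrier? The calculation gives a barrier of 11.4 kcal/mol at B3LYP-D3(BJ)/def2-SVP in the gas phase, in electronic energy, above the complex of the two partners, with a barrier of 12.6 kcal/mol at ωB97M-V/def2-TZVP//B3LYP-D3(BJ)/def2-SVP in the gas phase, in electronic energy, above the complex of the two partners beside it.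

Is this transition state early or late? Early or late is judged here by the bond orders: on average the two forming bonds have come 20% of their way at the transition state (early under 40%, late over 60%), which makes it early; the place on the way, in per cent of the stretch, is a second measure. The path has a single stage.

Then take C4-C7 and C6-C5 once more: at 75% of the stretch of the path in which the bonds change the electronic energy at B3LYP-D3(BJ)/def2-SVP in the gas phase is 33.7 kcal/mol below the complex of the two partners, with C4-C7 at 2.02 Å (bond order 0.76), C6-C5 at 1.71 Å (0.90).

The point at 75% of that stretch is not the path's end: its energy stands 51.4 kcal/mol above the minimum at the product end of the path. For the step as a whole, the calculation finds a -85.1 kcal/mol reaction energy at B3LYP-D3(BJ)/def2-SVP in the gas phase, in electronic energy, between the minima at the two ends of the path.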